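Each reacting molecule carries one group on its outer ketene carbon, an ethyl group on one and a bromine atom on the other: `CC[CH:7]=[C:5]=O.O=[C:3]=[CH:2]Br>>CC[C@H:7]1[C:5](=O)[C@H:2](Br)[C:3]1=O`. The step drawn here, read from left to right, is a [2+2] cycloaddition of two ketenes to a cyclobutane-1,3-dione. The left-hand molecule, `CC[CH:7]=[C:5]=O`, is ethylketene. Its C7 bears the ethyl group and one hydrogen and is double-bonded to C5, and C5 holds a doubly bonded oxygen. The other molecule, `O=[C:3]=[CH:2]Br`, is bromoketene. Its C2 bears the bromine and one hydrogen and is double-bonded to C3, and C3 holds a doubly bonded oxygen. Each ketene thus offers one carbon with a substituent and hydrogen, and one carbon with oxygen and no hydrogen.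

The labels pair these carbons crosswise. C7, the ethyl-bearing carbon of one ketene, is joined to C3, the oxygen-bearing carbon of the other: C7-C3 forms. C5, the oxygen-bearing carbon of ethylketene, is joined to C2, the bromine-bearing carbon: C5-C2 forms. C7-C5 drops to a single bond, and C2-C3 drops to a single bond. No atom leaves either molecule.

New in the product is a four-membered carbon ring, with C7, C5, C2 and C3 in that order around it. C5 and C3 stand opposite each other as ketone carbons. C7 and C2, also opposite each other, bear the ethyl group and the bromine, each with its hydrogen, and both are stereocentres drawn with a set configuration.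

Geometries from B3LYP-D3(BJ)/def2-SVP; on them electronic energies in the gas phase, barriers from the separated molecules. Between B3LYP/def2-SVP and B3LYP-D3(BJ)/def2-SVP this step's barrier moves by -5.8 kcal/mol: from 14.1 kcal/mol to 8.3 kcal/mol. Its class, 99 steps computed alike, has a median of -6.1 kcal/mol for that change, with eight of ten from -8.0 kcal/mol to -4.8 kcal/mol: this step lies inside that span. The barrier at B3LYP/def2-SVP with the class's median added came within 1.9 kcal/mol of the barrier at B3LYP-D3(BJ)/def2-SVP in eight of ten or more of these steps: allow for as much on a next step of the class. For this step the sum is 8.0 kcal/mol and the barrier at B3LYP-D3(BJ)/def2-SVP 8.3 kcal/mol: 0.3 kcal/mol apart, within the allowance; without the median added the miss is 5.8 kcal/mol; this step is itself among the 99 steps counted.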